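`C[Si](C)(C)[C@H:2]1[CH:7]=[CH:3][O:6]1>>C[Si](C)(C)/[CH:2]=[CH:7]/[CH:3]=[O:6]`

`Clc1ccc([C@@H:2]2[CH:7]=[CH:3][O:6]2)cc1>>Clc1ccc(/[CH:2]=[CH:7]/[CH:3]=[O:6])cc1`

One class holds both reactions shown: taken from left to right as drawn, either one is a four-electron ring opening of a 2H-oxete.

Same in both reactions: the four atoms C2, C7, C3 and O6, and what happens to their bonds. On the left-hand side of each reaction these atoms make up a four-membered ring: O6 is bonded to C2 and to C3, C2 to C7, and C7 carries a double bond to C3. On the right-hand side of each the ring is gone, and the same atoms form an open chain in the order C2, C7, C3, O6, with an aldehyde group at its C3 and O6 end.

Bond by bond, as drawn: O6-C2 breaks. O6-C3 rises to a double bond. C7-C2 rises to a double bond. C3-C7 drops to a single bond.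

The one group changed is the one on C2. In the trimethylsilyl member it is a trimethylsilyl group, bonded through silicon. In the 4-chlorophenyl member it is a 4-chlorophenyl group, bonded through a ring carbon, with chlorine on the ring carbon opposite. On the left-hand side that group stands directly on C2, a ring atom bonded to O6. On the right-hand side it stands directly on C2 again, now the chain end, at the double bond to C7.

The same structures, those optimised in the gas phase, are used in both media; lower means further towards the negative; at 1.0 kcal/mol or less apart, two reaction energies are too close to call; the four reaction energies are electronic energies, computed at B3LYP-D3(BJ)/def2-SVP; right-hand side less left-hand side, taken between the reactant and the product, each at its lowest located minimum: that is either member's reaction energy.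

The trimethylsilyl member's reaction energy in the gas phase amounts to -30.5 kcal/mol, the 4-chlorophenyl member's to -34.1 kcal/mol; the difference comes to 3.6 kcal/mol, and the lower value belongs to the 4-chlorophenyl member.

For the reaction energy in a conductor-like polarizable continuum model of acetonitrile the calculation returns -31.9 kcal/mol for the trimethylsilyl member and -36.0 kcal/mol for the 4-chlorophenyl member; the two differ by 4.1 kcal/mol, with the 4-chlorophenyl member the lower.

The 4-chlorophenyl member's reaction energy less the trimethylsilyl member's equals the energy of an exchange on paper, in which the 4-chlorophenyl member's reaction runs forwards and the trimethylsilyl member's backwards.

Putting the conductor-like model of acetonitrile in place of the gas phase shifts the trimethylsilyl member's reaction energy by -1.4 kcal/mol and the 4-chlorophenyl member's by -1.9 kcal/mol; with its sign, the difference is -3.6 kcal/mol before and -4.1 kcal/mol after the change, 0.5 kcal/mol apart.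

From 264 reactions of this class 368 pairs were formed and counted: this change of medium shifts a reaction energy by 1.0 kcal/mol and the difference within a pair by 0.6 kcal/mol, median sizes; in eight pairs out of ten the difference changes by at most 1.1 kcal/mol; for the 303 pairs that can be ranked in the gas phase, the ranking in the conductor-like model of acetonitrile is the same in 289, reversed in none and too close to call in 14; this pair is part of that count.

On a further pair from this class, take the difference as it stands in the gas phase and use that value in the conductor-like model of acetonitrile: eight pairs out of ten stay within 1.1 kcal/mol; in 289 of the 303 ranked pairs the lower member stays the same; for a single reaction energy the median shift is 1.0 kcal/mol, above the difference's 0.6 kcal/mol yet under two times that; agreement between the two settings is counted; the accuracy of the continuum model is a separate matter.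

Carried over unchanged, this pair's difference would be off by 0.5 kcal/mol, within the 1.1 kcal/mol allowed; in the gas phase as in the conductor-like model of acetonitrile, the lower reaction energy belongs to the 4-chlorophenyl member.

How often such an estimate holds was counted on some computed cases of the class; for further cases it may hold less often.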